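Bonds to make and break, read off `CO[C:6]([CH:4]=[CH2:9])=[CH2:8].O=[N+]([O-])[C:3]1=[CH:1]CCC1>>CO[C:6]1=[CH:4][CH2:9][C@:3]2([N+](=O)[O-])CCC[C@@H:1]2[CH2:8]1`: C9-C3 forms and C8-C1 forms, and those two are the new bonds. C9-C4 drops to a single bond, C6-C8 drops to a single bond and C3-C1 drops to a single bond, while C4-C6 rises to a double bond. In the product C3 carries the nitro group and C6 the methoxy group. The six carbons C9, C4, C6, C8, C1 and C3 make up the new ring, fused to the five-membered ring that C3 and C1 already belonged to.

The step drawn here, read from left to right, is a Diels-Alder reaction. The ring that holds the reacting double bond sits under the diene's two inner atoms, and the group on that ring's reacting carbon points away from them.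

At the saddle point the reacting atoms form a ring of six atoms. That saddle point and the minima on both sides were optimised at B3LYP-D3(BJ)/def2-SVP in gas phase, and every other level in these notes is a single point on those geometries. Open questions for later me: how high is the saddle point above the separated molecules, how far does that number differ from level to level, and what happens to the reaction energy?

Convention for these notes: unless the sentence names something else, read every energy as electronic energy at B3LYP-D3(BJ)/def2-SVP in the gas phase and every barrier as measured from the separated molecules.

Start at the geometry's own level. The calculation finds a 7.9 kcal/mol barrier in electronic energy above the separated molecules at B3LYP-D3(BJ)/def2-SVP in the gas phase. For the whole step, the computed result is a -47.6 kcal/mol reaction energy in electronic energy between the separate, relaxed molecules of the two sides at B3LYP-D3(BJ)/def2-SVP in the gas phase.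

The dispersion term is the first thing to strip off. At B3LYP-D3(BJ)/def2-SVP, in electronic energy, the D3(BJ) dispersion term lowers the barrier, counted from the separated molecules, by 11.9 kcal/mol. The stripped level has a 19.8 kcal/mol barrier in electronic energy above the separated molecules at B3LYP/def2-SVP//B3LYP-D3(BJ)/def2-SVP in the gas phase. Its number for the whole step is a -36.9 kcal/mol reaction energy in electronic energy between the separate, relaxed molecules of the two sides at B3LYP/def2-SVP//B3LYP-D3(BJ)/def2-SVP in the gas phase.

Now a level that differs in both functional and basis set. Here the saddle point stands at an 11.0 kcal/mol barrier in electronic energy above the separated molecules at M06-2X/6-31G(d)//B3LYP-D3(BJ)/def2-SVP in the gas phase. The whole step comes to a -53.3 kcal/mol reaction energy in electronic energy between the separate, relaxed molecules of the two sides at M06-2X/6-31G(d)//B3LYP-D3(BJ)/def2-SVP in the gas phase. From B3LYP-D3(BJ)/def2-SVP to M06-2X/6-31G(d)//B3LYP-D3(BJ)/def2-SVP the barrier, counted from the separated molecules, rises by 3.1 kcal/mol; both barriers are in electronic energy in the gas phase.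

Then one functional, taken through three basis sets. The first of the three has an 11.8 kcal/mol barrier in electronic energy above the separated molecules at ωB97X-D/def2-SVP//B3LYP-D3(BJ)/def2-SVP in the gas phase. Next to it goes a -55.5 kcal/mol reaction energy in electronic energy between the separate, relaxed molecules of the two sides at ωB97X-D/def2-SVP//B3LYP-D3(BJ)/def2-SVP in the gas phase. From B3LYP-D3(BJ)/def2-SVP to ωB97X-D/def2-SVP//B3LYP-D3(BJ)/def2-SVP the barrier, counted from the separated molecules, rises by 3.9 kcal/mol; both barriers are in electronic energy in the gas phase.

The second basis set comes with a 13.8 kcal/mol barrier in electronic energy above the separated molecules at ωB97X-D/6-311+G(d,p)//B3LYP-D3(BJ)/def2-SVP in the gas phase. For the whole step there is a -49.8 kcal/mol reaction energy in electronic energy between the separate, relaxed molecules of the two sides at ωB97X-D/6-311+G(d,p)//B3LYP-D3(BJ)/def2-SVP in the gas phase. From B3LYP-D3(BJ)/def2-SVP to ωB97X-D/6-311+G(d,p)//B3LYP-D3(BJ)/def2-SVP the barrier, counted from the separated molecules, rises by 5.9 kcal/mol; both barriers are in electronic energy in the gas phase.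

The third has a 16.2 kcal/mol barrier in electronic energy above the separated molecules at ωB97X-D/def2-TZVP//B3LYP-D3(BJ)/def2-SVP in the gas phase. Beside it stands a -46.9 kcal/mol reaction energy in electronic energy between the separate, relaxed molecules of the two sides at ωB97X-D/def2-TZVP//B3LYP-D3(BJ)/def2-SVP in the gas phase. From B3LYP-D3(BJ)/def2-SVP to ωB97X-D/def2-TZVP//B3LYP-D3(BJ)/def2-SVP the barrier, counted from the separated molecules, rises by 8.3 kcal/mol; both barriers are in electronic energy in the gas phase.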